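The forecaster could see the structures, the list of bonds that change, the level of theory and the medium. It could see no number of the calculation of any kind. The step before it was this: `O[C:4]#[C:2]C[CH3:7]>>[H]/[O+]=[C-:4]/[CH:2]1C[CH2:7]1`

What does the drawing say? In the reactant, C4 carries the hydroxyl group and is triply bonded to C2. C2 is joined to a methylene carbon, and that carbon is joined to the methyl carbon C7, which bears H7. In the product, the former H7 stands on C2, and C2, the methylene carbon and C7 make a three-membered ring. C4 is still joined to the oxygen, and C2 is now its only other neighbour. C2-H7 forms, C7-C2 forms, C7-H7 breaks, C4-C2 drops to a single bond, and the bond between C4 and the oxygen rises to a double bond as drawn. H7 travels between two carbons that have one atom between them, and those same two carbons become neighbours in the ring.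

How high should the climb be? The forecaster argued that this shift would be geometrically awkward, since H7 must bridge two carbons so close together. It pictured the triple bond bending strongly toward C7. It reasoned that the methyl group has no driving force of its own and must give up a strong carbon-hydrogen bond. The forecaster judged that the hydroxyl group would help only at the very end and that it could do nothing for the cost of the hydrogen transfer. The forecaster inferred a figure for the barrier from these costs.

What should the transition state look like? The forecaster reasoned that a strongly uphill step should give a transition state that resembles the product. It expected C2-H7 to be fairly short already. It expected C7-H7 to be stretched well beyond its normal length. The forecaster concluded that the transition state would be late.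

How high is the barrier in the calculation? For all that comes now, the level is ωB97M-V/def2-TZVP//B3LYP-D3(BJ)/def2-SVP in the gas phase and the energies are given in electronic energy, unless something else is named; a barrier is counted from the minimum at the reactant end of the path. In the calculation, with the saddle point and the minima on both sides kept as optimised at B3LYP-D3(BJ)/def2-SVP, the barrier in electronic energy above the minimum at the reactant end of the path in the gas phase comes to 75.7 kcal/mol at B3LYP-D3(BJ)/def2-SVP, 77.3 kcal/mol at M06-2X/def2-TZVP and 74.2 kcal/mol at ωB97M-V/def2-TZVP. The blind forecast of 72.0 kcal/mol for the barrier in electronic energy above the minimum at the reactant end of the path at ωB97M-V/def2-TZVP//B3LYP-D3(BJ)/def2-SVP in the gas phase lies 2.2 kcal/mol under the calculated value.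

And the step as a whole? Its two ends are separated by a reaction energy in electronic energy between the minima at the two ends of the path at ωB97M-V/def2-TZVP//B3LYP-D3(BJ)/def2-SVP in the gas phase that comes to 18.9 kcal/mol.

What do the changing bonds measure? For the arrival of the hydrogen, the calculation has C2-H7 measuring 1.10 Å at the product end of the path and C2-H7 measuring 1.25 Å at the transition state. The forecast of 1.30 Å for C2-H7 is 0.05 Å longer than the calculated value and counts as a hit. For its departure, the optimised structures have C7-H7 measuring 1.10 Å at the reactant end of the path and C7-H7 measuring 1.41 Å at the transition state. The forecast of 1.45 Å for C7-H7 is 0.04 Å longer than the calculated value and counts as a hit. The closure of the ring comes with C7-C2 measuring 1.53 Å at the product end of the path and C7-C2 measuring 1.80 Å at the transition state.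

For the next two questions, bond orders are Wiberg bond orders in the IAO basis and charges are IAO charges, at B3LYP-D3(BJ)/def2-SVP.

What do the reacting atoms carry? The migrating hydrogen shows 0.13 e on H7 at the reactant end of the path and 0.21 e on H7 at the transition state. The methyl carbon that gives it up shows -0.37 e on C7 at the reactant end of the path and -0.24 e on C7 at the transition state. The carbon that receives it shows -0.14 e on C2 at the reactant end of the path and -0.19 e on C2 at the transition state.

How far have the bonds come? The bonds that form and break show C2-H7 with a bond order of 0.51, C7-C2 with a bond order of 0.46 and C7-H7 with a bond order of 0.39. Alongside them stands C4-C2 with a bond order of 1.64. Counted as progress, C2-H7 has made 55% of its change in bond order, C7-C2 has made 50% of its change in bond order, and C7-H7 has made 60% of its change in bond order. The three forming and breaking bonds have made 55% of their change in bond order on average, and the calculation adds a synchronicity of 0.95 at the transition state. Along the path the bonds change in one stage. The blind forecast that the transition state would be late does not hold: this is a central transition state.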